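`C[c:5]1[nH][c:8](O)[c:4](O)[n:1]1`

One bond has to be made here and none is broken outright: C8-C5 forms, joining two carbons that sit across the five-membered ring from each other. The starting material is `C[c:5]1[nH][c:8](O)[c:4](O)[n:1]1`, a ring of three carbons and two nitrogens, with a methyl group on C5 and a hydroxyl group on each of C8 and C4. In that ring C5 is bonded to N1 and to the nitrogen that carries the hydrogen; that same nitrogen is bonded to C8; C8 is bonded to C4, and C4 to N1. The product is `C[C:5]12N[C:8]1(O)[C:4](O)=[N:1]2`. Once C5 and C8 are joined, the nitrogen between them finds itself in a three-membered ring, and the other side of the molecule, made of C5, C8, C4 and N1, is a four-membered ring. The two small rings share the new bond.

The remaining bonds on the list only shift their weight. As drawn, the product has a single bond from C8 to C4, a double bond from C4 to N1 and a single bond from C5 to N1. C5 and C8 each end up with four single bonds.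

That leaves several questions for the calculation. How close must C5 and C8 come at the top of the climb? Where along the bond change does the transition state lie? Does everything happen in one go or in separate stages? And how high is the hill?

Some conventions come ahead of the numbers. Throughout, by bond order is meant the Wiberg bond order in the IAO basis, by charge the IAO charge. Also, energies are given in electronic energy at B3LYP-D3(BJ)/def2-SVP in the gas phase, unless something else is named, and a barrier is counted from the minimum at the reactant end of the path.

The thing to watch along the whole path is the gap between C5 and C8, with the bridging nitrogen completing the ring of three atoms. At the summit of the path the two carbons are within reach of each other: 23% into the stretch of the path in which the bonds change, the electronic energy at B3LYP-D3(BJ)/def2-SVP in the gas phase stands at 93.7 kcal/mol above the minimum at the reactant end of the path; C8-C5 is 1.97 Å long (bond order 0.38). On the question of position, judged by how far the bond changes have come, the transition state is early.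

What does the same carbon-carbon contact look like further toward the product side? Going on along the path, 50% into the stretch of the path in which the bonds change, the electronic energy at B3LYP-D3(BJ)/def2-SVP in the gas phase stands at 87.9 kcal/mol above the minimum at the reactant end of the path; C8-C5 is 1.70 Å long (bond order 0.67). For the new bond itself, C8-C5 is half changed at 35% of the stretch of the path in which the bonds change.

As for the sequence of events among the four bonds on the list, along the path the bonds change in one stage.

Now the height of the hill, which is what a chemist planning to use this ring closure wants to know. From the path itself comes a barrier of 93.7 kcal/mol in electronic energy above the minimum at the reactant end of the path at B3LYP-D3(BJ)/def2-SVP in the gas phase. Single-point energies on the same geometries yield a barrier of 89.2 kcal/mol in electronic energy above the minimum at the reactant end of the path at ωB97M-V/def2-TZVP//B3LYP-D3(BJ)/def2-SVP in the gas phase.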